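What did the forecaster make of the structures at first sight? The forecaster reasoned that the step should be a hydrogen migration with the connectivity of a shift over five atoms. It reasoned that such a shift would be comfortable in an open chain, but that here the ring would keep the two terminal atoms apart.

What do the drawn structures themselves say? The reactant is `[CH2:6]1[N:9]=[CH:2][C:4](=[NH:8])[CH:5]=[N:7]1` and the product is `[NH2:8][c:4]1[cH:2][n:9][cH:6][n:7][cH:5]1`. In the reactant H6 is bonded to C6, the ring carbon that stands between N9 and N7. N8 is the nitrogen outside the ring, bonded to C4. Between the two pictures C6-H6 breaks and N8-H6 forms. The reacting atoms form a ring of six atoms at the saddle point.

What look did the forecaster give the transition state? The forecaster pictured a hydrogen suspended between two widely separated atoms, and it expected both partial bonds to be stretched and bent. It thought that the strong driving force of the step might pull the saddle point toward the reactant, but it judged that a hydrogen transfer with both heavy atoms displaced would be best called central.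

What did this mean for the barrier? The forecaster argued that the geometric cost of bringing the two atoms into contact would largely cancel the ease of the allowed shift. It expected that cost to come on top of the intrinsic cost of the migration, so it expected a barrier in the range of the difficult intramolecular shifts.

What are the lengths of the two changing bonds? The calculation gives a C6-H6 distance of 1.09 Å in the reactant as the data set optimised it and an N8-H6 distance of 1.01 Å in the product as the data set optimised it. At the saddle point it gives lengths of 1.63 Å for C6-H6 and 1.29 Å for N8-H6 at the transition state. The mode that belongs to this saddle point has a single imaginary frequency of 1682i cm-1.

How far has each bond changed at the saddle point? A word on terms comes in here: by bond order is meant the Wiberg bond order in the IAO basis, by charge the IAO charge, at B3LYP-D3(BJ)/def2-SVP on the data set's geometries. The calculation gives C6-H6 with a bond order of 0.36 at the transition state and N8-H6 with a bond order of 0.53. On each bond's share: C6-H6 has made 61% of its change in bond order, and N8-H6 has made 57% of its change in bond order. On the two set side by side: at the transition state, C6-H6 and N8-H6 are about equally far along.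

What of the bonds in the ring? Around C4 the calculation gives N8-C4 with a bond order of 1.44 at the transition state, C4-C2 with a bond order of 1.08 and C4-C5 with a bond order of 1.10. Around C6 it gives N9-C6 with a bond order of 1.18 and C6-N7 with a bond order of 1.17.

How high is the barrier? On the convention: energies are given in electronic energy at ωB97X-D3/def2-TZVP in the gas phase, unless something else is named, and a barrier is counted from the reactant as the data set optimised it. Bond orders, charges and any energy named at B3LYP-D3(BJ)/def2-SVP are ours, on the geometries of the data set of Grambow, Pattanaik and Green; the energies at ωB97X-D3/def2-TZVP are that set's own; it checked that the motion of the imaginary mode fits the bonds that change, and it reports no path followed down from the saddle point. The data set lists this step in the opposite direction: the side told here as the reactant is the one that it lists as the product, and the barrier told here is counted from the data set's own energies of the saddle point and of that side. The calculation gives a barrier in electronic energy at ωB97X-D3/def2-TZVP in the gas phase (above the reactant as the data set optimised it) that comes to 76.9 kcal/mol. For the step as a whole it gives a -29.5 kcal/mol reaction energy in electronic energy at ωB97X-D3/def2-TZVP in the gas phase (between the two sides as the data set optimised them). For the way back it gives a 106.4 kcal/mol reverse barrier in electronic energy at ωB97X-D3/def2-TZVP in the gas phase (above the product as the data set optimised it).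

What became of each item of the forecast? On the breaking bond: the blind forecast of 1.40 Å for C6-H6 at the transition state is 0.23 Å shorter than the calculated value. On the forming bond: the forecast of 1.38 Å for N8-H6 is 0.09 Å longer than the calculated value and counts as a hit. On the position of the saddle point: the blind forecast that the transition state would be central holds: the saddle point is central. On the barrier: the blind forecast of 58.0 kcal/mol for the barrier in electronic energy at ωB97X-D3/def2-TZVP in the gas phase (above the reactant as the data set optimised it) lies 18.9 kcal/mol under the calculated value.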